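Question: when the ring of `N#C[C@@H]1C(=O)C=C1c1ccccc1` opens, what does each of the two paths, to the E-alkene and to the Z-alkene, show at its transition state, and what barrier does each have?

Both paths share their starting structure and their bond changes. The molecule is a four-membered ring of carbon atoms that holds a carbonyl group, a ring double bond, a phenyl group and a cyano group. With labels it reads `N#C[C@@H:5]1[C:3](=O)[CH:1]=[C:4]1c1ccccc1`. C3 carries the carbonyl oxygen, C1 bears one hydrogen, C4 carries the phenyl group, and C5 carries the cyano group and one hydrogen. The ring runs from C5 to C3, on to C1 and C4, and back to C5.

The step to the E-alkene is drawn as `N#C[C@@H:5]1[C:3](=O)[CH:1]=[C:4]1c1ccccc1>>N#C/[CH:5]=[C:4](/c1ccccc1)[CH:1]=[C:3]=O`. The bond that breaks is C3-C5, the ring bond between the carbonyl carbon and the carbon with the cyano group. In the same step, C4-C5 rises to a double bond, C1-C4 drops to a single bond and C3-C1 rises to a double bond. C3 ends as the central carbon of a ketene unit, doubly bonded to C1 and to oxygen.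

The fork lies at the new C4-C5 double bond. C5 carries the cyano group and a hydrogen, and C4 carries the phenyl group and the chain that ends at C3, so two arrangements of these groups exist. The second path is drawn as `N#C[C@@H:5]1[C:3](=O)[CH:1]=[C:4]1c1ccccc1>>N#C/[CH:5]=[C:4](\c1ccccc1)[CH:1]=[C:3]=O`. Bond for bond the two paths are alike, and they go by the names E-alkene path and Z-alkene path.

Three questions are open. How far has C3-C5 come at each transition state? How high is each barrier? What separates the two transition states and the two products?

Throughout, the bond orders are of Wiberg's kind, in the IAO basis, at B3LYP-D3(BJ)/def2-SVP. Take the E-alkene path. Its optimised saddle point has a C3-C5 distance of 2.16 Å at the E-alkene transition state, and C3-C5 stands at 61% of its change in bond order.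

Now the Z-alkene path. Here the calculation finds a C3-C5 distance of 2.13 Å at the Z-alkene transition state, and C3-C5 stands at 58% of its change in bond order.

Next come the barriers. Energies are given in electronic energy at ωB97M-V/def2-TZVP//B3LYP-D3(BJ)/def2-SVP in the gas phase and a barrier is counted from the minimum at the reactant end of the path, unless something else is named. For the opening of this ring, from the E-alkene path to the Z-alkene path the barrier in electronic energy above the minimum at the reactant end of the path at ωB97M-V/def2-TZVP//B3LYP-D3(BJ)/def2-SVP in the gas phase goes down by 2.5 kcal/mol, from 24.0 kcal/mol to 21.5 kcal/mol. On these barriers, the Z-alkene path is favoured over the E-alkene path, of the paths computed.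

What sets the two transition states apart? Start with the breaking bond: the share of its change in bond order that C3-C5 has made at the E-alkene transition state, 61%, and that at the Z-alkene transition state, 58%, are about the same. As for their places along the paths, the E-alkene transition state is late, and the Z-alkene transition state is central.

Turning to the two products, the reaction energy in electronic energy between the minima at the two ends of the path at ωB97M-V/def2-TZVP//B3LYP-D3(BJ)/def2-SVP in the gas phase on the E-alkene path, -2.9 kcal/mol, is lower than that on the Z-alkene path, -1.5 kcal/mol.

Last come the barriers at the level used for the geometries. The E-alkene path has a 21.1 kcal/mol barrier in electronic energy above the minimum at the reactant end of the path at B3LYP-D3(BJ)/def2-SVP in the gas phase on the E-alkene path. The Z-alkene path has a 17.8 kcal/mol barrier in electronic energy above the minimum at the reactant end of the path at B3LYP-D3(BJ)/def2-SVP in the gas phase on the Z-alkene path.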